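The forecaster could see the structures and the bonds that change; it could see no number from the calculation. The reaction as drawn is `[Cl:4][c:3]1c(-c2cn(C(C)C)c3ccc(Br)cc32)nc2c(n1)cccc2.C[NH:9]C>>n1(cc(c2c1ccc(Br)c2)-c1nc2ccccc2n[c:3]1[NH+:9](C)C)C(C)C.[Cl-:4]`. The substrate carries chlorine on C3, and the dimethylamine supplies N9 with its hydrogen and two methyl groups. C3-N9 forms and C3-Cl4 breaks. Both reactants are neutral, while the products are a cation with the positive charge on N9 and a chloride anion.

As drawn, the step is an attack by a neutral amine at a heteroaryl carbon that carries chlorine.

What would the step cost? The forecaster reasoned that no base stood by to remove the hydrogen on N9. It argued that two neutral molecules would have to develop separated positive and negative charge. It judged this to be the main cost of the step. The forecaster thought the two ring nitrogens would help by taking negative charge into their ring. The hydrogen on N9 was expected to point toward the departing chlorine and to offset part of the charge separation. Weak attraction between the partners should also lower the energy somewhat. The neighbouring indolyl group was expected to make C3 slightly less electrophilic and to add a penalty by twisting away from the amine.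

How long would the two bonds be at the transition state? The forecaster reasoned that chloride would be poorly stabilised. Substantial carbon-nitrogen bonding should therefore be needed before chloride could leave. C3-N9 was expected to be fairly short, only moderately longer than a finished bond. C3-Cl4 was expected to be clearly stretched.

What is the barrier? For the energies, the zero is the separate molecules, in gas-phase electronic energy, unless said otherwise. Behind both geometries and energies stands a neural network potential named OrbMol v2. The calculation arrives at a 15.2 kcal/mol barrier. The blind guess of 28.0 kcal/mol for the barrier lies 12.8 kcal/mol over the calculated value. A single starting conformer lies behind the barrier.

Which way has charge moved between the two partners? GFN2-xTB gave the Wiberg bond orders and the charges. Here the dimethylamine has given up charge at the saddle point, and the substrate has taken up charge at the transition state.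

What of the bond that forms? The computed saddle point has C3-N9 with a bond order of 0.49 in the transition structure. The optimised structures give C3-N9 measuring 1.47 Å at the end of the path and C3-N9 at 1.81 Å in the transition structure. The guess of 1.68 Å for C3-N9 is 0.13 Å shorter than the calculated value.

That leaves the bond that breaks. In the same structure the computation returns C3-Cl4 with a bond order of 0.73. The geometries give C3-Cl4 measuring 1.75 Å at the reactant end of the path and C3-Cl4 at 1.93 Å in the transition structure. The forecast of 2.25 Å for C3-Cl4 is 0.32 Å longer than the calculated value. The potential imitates ωB97M-V with def2-TZVPD. The energy of the saddle point was lowered by three tenths of a kcal/mol, a correction fitted to DFT on like steps.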